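A: The step as drawn is `C[CH:3]([O:7]C[C:8]#[CH:5])[CH3:1]>>C[CH:3]=[CH2:1].C1[C:8](=[CH2:5])[O:7]1`. On C3 sit a methyl group, C1 and O7, and C1 is a second methyl carbon, the one that carries H1. O7 is joined through a methylene group to the alkyne carbon C8, and C5 is the terminal alkyne carbon.

B: What has to change between the two sides?

A: Two bonds form, C5-H1 and O7-C8, and two break, C1-H1 and C3-O7. C3-C1 is drawn single on the left and double on the right; C8-C5 is drawn triple on the left and double on the right.

B: And the products?

A: `[CH2:1]=[CH:3]C` holds the three carbons around C3. `[CH2:5]=[C:8]1C[O:7]1` holds a ring of three atoms, drawn with C8, O7 and a methylene carbon, and C5 stands outside that ring, doubly bonded to C8 and bearing the former H1.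

B: Do all these changes belong to a single step?

A: In the calculation they do, and at its saddle point the reacting atoms form a ring of six atoms.

B: At what level was that geometry found?

A: The saddle point and the minima on both sides were optimised at B3LYP-D3(BJ)/def2-SVP, in gas phase. Every other level here is a single point on those geometries.

B: Then two questions stay open. How high is the barrier at the level of the geometry, and how far does the number differ at the other levels?

A: The level is B3LYP-D3(BJ)/def2-SVP in the gas phase and the energies are given in electronic energy, unless something else is named; a barrier is counted from the minimum at the reactant end of the path. For this step the calculation finds a barrier of 79.3 kcal/mol in electronic energy above the minimum at the reactant end of the path at B3LYP-D3(BJ)/def2-SVP in the gas phase.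

B: And for the two ends of the path?

A: For the step as a whole there is a reaction energy in electronic energy between the minima at the two ends of the path at B3LYP-D3(BJ)/def2-SVP in the gas phase that comes to 16.7 kcal/mol.

B: Now the single points. What does M06-2X/def2-TZVP give?

A: On those geometries the answer is a barrier of 90.4 kcal/mol in electronic energy above the minimum at the reactant end of the path at M06-2X/def2-TZVP//B3LYP-D3(BJ)/def2-SVP in the gas phase. For the step as a whole there is a reaction energy in electronic energy between the minima at the two ends of the path at M06-2X/def2-TZVP//B3LYP-D3(BJ)/def2-SVP in the gas phase that comes to 18.1 kcal/mol. Going from B3LYP-D3(BJ)/def2-SVP to M06-2X/def2-TZVP//B3LYP-D3(BJ)/def2-SVP, in electronic energy in the gas phase, raises the barrier, counted from the minimum at the reactant end of the path, by 11.0 kcal/mol.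

B: And ωB97M-V/def2-TZVP?

A: On the same geometries the answer is a barrier of 87.5 kcal/mol in electronic energy above the minimum at the reactant end of the path at ωB97M-V/def2-TZVP//B3LYP-D3(BJ)/def2-SVP in the gas phase. The figure for the whole step is a reaction energy in electronic energy between the minima at the two ends of the path at ωB97M-V/def2-TZVP//B3LYP-D3(BJ)/def2-SVP in the gas phase that comes to 17.2 kcal/mol. Going from B3LYP-D3(BJ)/def2-SVP to ωB97M-V/def2-TZVP//B3LYP-D3(BJ)/def2-SVP, in electronic energy in the gas phase, raises the barrier, counted from the minimum at the reactant end of the path, by 8.2 kcal/mol.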